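Which way round does `CN=[N+]=[N-]` add across the double bond of `COCC1=CCCC1`?

Let us begin with what the two ways round have in common, and for that we need the atoms numbered. The azide is `C[N:4]=[N+:6]=[N-:7]`. N4 carries the methyl group, N6 stands in the middle of the chain, and N7 is the unsubstituted terminal nitrogen. The alkene is `COC[C:1]1=[CH:5]CCC1`. C1 is the ring carbon with the methoxymethyl group, C5 is its ring neighbour and carries a hydrogen, and C1-C5 is the double bond. The carbon ring holds five atoms.

Now look at the ends. N4 and N7 are the two ends of the azide chain, and C1 and C5 are the two ends of the double bond. Each end of the chain has to find one carbon. Whichever way round this happens, two bonds form, and the product has a new ring of five atoms with three nitrogens in a row, fused to the carbon ring along C1-C5. In both products C1-C5 drops to a single bond, and N4-N6 drops to a single bond too. N6 takes no new partner on either route.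

The fork lies in which end meets which carbon. On the methoxymethyl-bearing carbon at substituted nitrogen path, N4-C1 forms and N7-C5 forms: `C[N:4]=[N+:6]=[N-:7].COC[C:1]1=[CH:5]CCC1>>COC[C@:1]12CCC[C@H:5]1[N:7]=[N:6][N:4]2C`. Here the nitrogen with the methyl group ends up on the carbon with the methoxymethyl group. On the methoxymethyl-bearing carbon at terminal nitrogen path, N4-C5 forms and N7-C1 forms: `C[N:4]=[N+:6]=[N-:7].COC[C:1]1=[CH:5]CCC1>>COC[C@@:1]12CCC[C@@H:5]1[N:4](C)[N:6]=[N:7]2`. Here the unsubstituted end of the chain takes that carbon, and the methylated nitrogen goes to the ring carbon with the hydrogen.

That leaves several open questions. How far along is each path at its transition state? How high is each barrier, counted from the same two starting molecules? Can the barriers separate the two paths? And do the two transition states differ in any way we can put a number on?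

Take the transition states in turn. On each path the reacting atoms N4, N6, N7, C1 and C5 form a ring of five atoms. We need one definition before reading them: by bond order is meant the Wiberg bond order in the IAO basis, by charge the IAO charge, at B3LYP-D3(BJ)/def2-SVP. As for the position of these saddle points along the reaction, the transition state is early in both paths.

Next come the heights, and with them one convention for all the energies from here on: unless the sentence names something else, read every energy as electronic energy at ωB97M-V/def2-TZVP on geometries from B3LYP-D3(BJ)/def2-SVP in the gas phase and every barrier as measured from the separated molecules. In the calculation, the barrier in electronic energy above the separated molecules at ωB97M-V/def2-TZVP//B3LYP-D3(BJ)/def2-SVP in the gas phase on the methoxymethyl-bearing carbon at substituted nitrogen path, 17.8 kcal/mol, and that on the methoxymethyl-bearing carbon at terminal nitrogen path, 18.2 kcal/mol, are about the same. Stated as a gap, the barrier in electronic energy above the separated molecules at ωB97M-V/def2-TZVP//B3LYP-D3(BJ)/def2-SVP in the gas phase of the methoxymethyl-bearing carbon at terminal nitrogen path and that of the methoxymethyl-bearing carbon at substituted nitrogen path lie 0.4 kcal/mol apart, which counts as about the same.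

Can the two paths be separated on that gap? The methoxymethyl-bearing carbon at substituted nitrogen path and the methoxymethyl-bearing carbon at terminal nitrogen path lie too close to name a winner.

What about the transition states themselves? The two paths are about the same in the mean share of their change in bond order that the two forming bonds have made, the charge on N4, the charge on N7 and the synchronicity, all at the transition state. The numbers that remain to read are the charges on the two carbons of the old double bond, one path at a time. The calculation has C1 with a charge of 0.03 e at the transition state of the methoxymethyl-bearing carbon at substituted nitrogen path, and beside it C5 with a charge of -0.15 e. For the same two carbons on the rival route, it has C1 with a charge of -0.02 e at the transition state of the methoxymethyl-bearing carbon at terminal nitrogen path, and beside it C5 with a charge of -0.11 e.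

Beyond the transition states lie the two fused products. The reaction energy in electronic energy between the separate, relaxed molecules of the two sides at ωB97M-V/def2-TZVP//B3LYP-D3(BJ)/def2-SVP in the gas phase on the methoxymethyl-bearing carbon at terminal nitrogen path, -36.4 kcal/mol, is lower than that on the methoxymethyl-bearing carbon at substituted nitrogen path, -35.2 kcal/mol.

A second pair of barriers stands beside the first: the barrier in electronic energy above the separated molecules at B3LYP-D3(BJ)/def2-SVP in the gas phase on the methoxymethyl-bearing carbon at substituted nitrogen path, 11.4 kcal/mol, and that on the methoxymethyl-bearing carbon at terminal nitrogen path, 11.7 kcal/mol, are about the same.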